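`COC(=O)[CH:4]=[N+:1]=[N-:7].C[C:2]#[C:3]Br>>COC(=O)[C@@H:4]1[N:1]=[N:7][C:3](Br)=[C:2]1C`

`COc1ccc([CH:4]=[N+:1]=[N-:7])cc1.C[C:2]#[C:3]Br>>COc1ccc([C@@H:4]2[N:1]=[N:7][C:3](Br)=[C:2]2C)cc1`

As drawn, from left to right, either reaction is a 1,3-dipolar cycloaddition of a diazo compound to an alkyne.

Single change between the two structures: the group on C4. In the methoxycarbonyl member C4 carries a methyl ester, bonded through its carbonyl carbon. In the 4-methoxyphenyl member C4 carries a benzene ring, bonded through a ring carbon, with a methoxy group on the ring carbon opposite. In both members the group sits directly on C4, an atom that gains a bond. The rest of the diazo unit is identical: C4 has one hydrogen and a double bond to N1, and N1 has a double bond to the terminal N7, with the formal positive charge on N1 and the formal negative charge on N7. The partner is the same molecule in both members, a bromoalkyne with a methyl group on C2, bromine on C3 and a triple bond C2-C3.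

Bond bookkeeping, once for both: C4-C2 forms and N7-C3 forms, two new bonds. Nothing breaks outright. C4-N1 drops to a single bond, and C2-C3 drops to a double bond. Note for myself on which end goes where: the diazo carbon C4 bonds to the methyl-bearing C2, and the terminal N7 bonds to the bromine-bearing C3.

Products: each is a neutral ring of five atoms, C4, N1, N7, C3, C2, with a nitrogen-nitrogen double bond. C4 is now a saturated ring carbon holding its hydrogen and the varied group, and the drawing gives it one configuration.

Either member's barrier starts from the separated molecules; gaps of 1.0 kcal/mol or less are left uncalled; the energies in both media rest on the geometries optimised in the gas phase; the numbers compared are electronic energies at B3LYP-D3(BJ)/def2-SVP.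

The barriers in the gas phase are 16.6 kcal/mol for the methoxycarbonyl member and 13.1 kcal/mol for the 4-methoxyphenyl member; the 4-methoxyphenyl member's is the lower by 3.5 kcal/mol.

The methoxycarbonyl member comes to a barrier of 18.2 kcal/mol in a conductor-like polarizable continuum model of acetonitrile, the 4-methoxyphenyl member to one of 13.7 kcal/mol: the 4-methoxyphenyl member has the lower barrier, by 4.5 kcal/mol.

Set against the gas phase, the conductor-like model of acetonitrile moves the methoxycarbonyl member's barrier by +1.6 kcal/mol and the 4-methoxyphenyl member's by +0.6 kcal/mol; the 4-methoxyphenyl member's barrier less the methoxycarbonyl member's makes a gap of -3.5 kcal/mol before the change and of -4.5 kcal/mol after, a move of 1.0 kcal/mol.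

For the 406 pairs counted in this class, which 379 reactions make up, barriers move by 1.7 kcal/mol in the median, gaps by 0.6 kcal/mol, each taken without its sign; in eight of ten pairs the gap moves by 1.3 kcal/mol at most; of the 281 pairs whose gap is called in the gas phase, the order in the conductor-like model of acetonitrile is the same in 251, the reverse in 2 and too close to call in 28; this pair is one of those counted.

When a further pair of the class is taken up, take the gap in the gas phase as the estimate of the gap in the conductor-like model of acetonitrile, usually to within 1.3 kcal/mol; a barrier by itself moves by 1.7 kcal/mol in the median, at least twice as far as a gap (0.6 kcal/mol); none of these numbers says how accurate the continuum model is.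

This pair's own move of the gap, 1.0 kcal/mol, lies within the 1.3 kcal/mol that covers eight cases of ten; the 4-methoxyphenyl member has the lower barrier in the gas phase and in the conductor-like model of acetonitrile alike: the order holds.

How often such an estimate holds was counted on some computed cases of the class; for further cases it may hold less often.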